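Let us start with what is drawn on the board: `N#Cc1cccc([C:5]2=[C:2](C(F)(F)F)[CH2:6][S:9](=O)(=O)[CH2:7]2)c1>>N#Cc1cccc([C:5]([C:2](C(F)(F)F)=[CH2:6])=[CH2:7])c1.O=[S:9]=O`. C2 carries the trifluoromethyl group, and C5, its partner in the ring double bond, carries a phenyl ring with a cyano group in the meta position. Each of these two carbons has a methylene neighbour, C6 on C2 and C7 on C5, and both methylene carbons are bonded to S9, the sulfur of the sulfone group. That makes a ring of five atoms.

Reading across the arrow, C6-S9 breaks and C7-S9 breaks, so the sulfur departs with its two oxygens. C6-C2 rises to a double bond, C5-C7 rises to a double bond, and C2-C5 drops to a single bond. The step drawn here, read from left to right, is a cheletropic loss of sulfur dioxide from a 3-sulfolene to a diene.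

We have the saddle point and the minima on both sides optimised at B3LYP-D3(BJ)/def2-SVP, and every other level on our board is a single point on those geometries. What does the climb to this saddle point cost at each level? What does the whole step cost? And how far apart do the levels lie for this one saddle point?

The level is B3LYP-D3(BJ)/def2-SVP in the gas phase and the energies are given in electronic energy, unless something else is named; a barrier is counted from the reactant at its lowest located minimum. We begin with a 19.6 kcal/mol barrier in electronic energy above the reactant at its lowest located minimum at B3LYP-D3(BJ)/def2-SVP in the gas phase. Next on the board goes a 27.2 kcal/mol barrier in electronic energy above the reactant at its lowest located minimum at PBE0-D3(BJ)/def2-SVP//B3LYP-D3(BJ)/def2-SVP in the gas phase. Then we write up a 29.9 kcal/mol barrier in electronic energy above the reactant at its lowest located minimum at ωB97X-D/6-311+G(d,p)//B3LYP-D3(BJ)/def2-SVP in the gas phase. The row closes with a 34.8 kcal/mol barrier in electronic energy above the reactant at its lowest located minimum at ωB97X-D/def2-TZVP//B3LYP-D3(BJ)/def2-SVP in the gas phase.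

Now the whole step, from the sulfone to the diene and sulfur dioxide. We open this row with a reaction energy in electronic energy between the separate, relaxed molecules of the two sides at B3LYP-D3(BJ)/def2-SVP in the gas phase that comes to 7.0 kcal/mol. Beside it stands a reaction energy in electronic energy between the separate, relaxed molecules of the two sides at PBE0-D3(BJ)/def2-SVP//B3LYP-D3(BJ)/def2-SVP in the gas phase that comes to 18.3 kcal/mol. Then comes a reaction energy in electronic energy between the separate, relaxed molecules of the two sides at ωB97X-D/6-311+G(d,p)//B3LYP-D3(BJ)/def2-SVP in the gas phase that comes to 10.8 kcal/mol. At the end of the row we have a reaction energy in electronic energy between the separate, relaxed molecules of the two sides at ωB97X-D/def2-TZVP//B3LYP-D3(BJ)/def2-SVP in the gas phase that comes to 16.3 kcal/mol.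

Let us return to the saddle point and set each single point against the level of the geometries, taking the levels in the same order. Going from B3LYP-D3(BJ)/def2-SVP to PBE0-D3(BJ)/def2-SVP//B3LYP-D3(BJ)/def2-SVP, in electronic energy in the gas phase, raises the barrier, counted from the reactant at its lowest located minimum, by 7.6 kcal/mol. Moving along the board, going from B3LYP-D3(BJ)/def2-SVP to ωB97X-D/6-311+G(d,p)//B3LYP-D3(BJ)/def2-SVP, in electronic energy in the gas phase, raises the barrier, counted from the reactant at its lowest located minimum, by 10.3 kcal/mol. And at the end of the board, going from B3LYP-D3(BJ)/def2-SVP to ωB97X-D/def2-TZVP//B3LYP-D3(BJ)/def2-SVP, in electronic energy in the gas phase, raises the barrier, counted from the reactant at its lowest located minimum, by 15.2 kcal/mol.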